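`C/[CH:1]=[CH:6]/[CH:5]=[CH2:9].C/[N:4]=[CH:7]/c1ccncc1`

A methyl group sits on C1, at one end of the diene chain in `[CH2:9]=[CH:5]/[CH:6]=[CH:1]/C`, and the other end, C9, is a methylene end. In `C/[N:4]=[CH:7]/c1ccncc1` the carbon-nitrogen double bond carries a methyl group on N4 and a pyridine ring on C7, attached through the ring carbon opposite the ring nitrogen. With its labels, the whole step is `C/[CH:1]=[CH:6]/[CH:5]=[CH2:9].C/[N:4]=[CH:7]/c1ccncc1>>C[C@H:1]1[CH:6]=[CH:5][CH2:9][N:4](C)[C@@H:7]1c1ccncc1`. As drawn, from left to right, this step is a hetero-Diels-Alder reaction of a diene with a heterodienophile. C1-C7 and C9-N4 are the two new bonds, and they close the six-membered ring of `C[C@H:1]1[CH:6]=[CH:5][CH2:9][N:4](C)[C@@H:7]1c1ccncc1`, in which C1 with its methyl group stands next to C7 with its pyridine ring. C7-N4 drops to a single bond, C1-C6 drops to a single bond, C5-C9 drops to a single bond, and C6-C5 rises to a double bond. At the saddle point the reacting atoms form a ring of six atoms, and the shape is exo. This saddle point and the minima on both sides were optimised at B3LYP-D3(BJ)/def2-SVP in the gas phase; every other level named here is a single point on those geometries. How high is the barrier at the level of the optimisation, and what reaction energy goes with it? What do the other levels give for these two quantities, and by how much does each barrier differ from the first one? Unless something else is named, an energy here is an electronic energy at B3LYP-D3(BJ)/def2-SVP in the gas phase and a barrier is counted from the separated molecules. The calculation arrives at a barrier of 15.3 kcal/mol at B3LYP-D3(BJ)/def2-SVP in the gas phase, in electronic energy, above the separated molecules. The step comes with a -28.9 kcal/mol reaction energy at B3LYP-D3(BJ)/def2-SVP in the gas phase, in electronic energy, between the separate, relaxed molecules of the two sides.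

The next two single points share one functional and differ in basis set. The first brings a barrier of 18.8 kcal/mol at M06-2X/6-31G(d)//B3LYP-D3(BJ)/def2-SVP in the gas phase, in electronic energy, above the separated molecules, and beside it stands a -34.9 kcal/mol reaction energy at M06-2X/6-31G(d)//B3LYP-D3(BJ)/def2-SVP in the gas phase, in electronic energy, between the separate, relaxed molecules of the two sides. For this pair of structures, going from B3LYP-D3(BJ)/def2-SVP to M06-2X/6-31G(d)//B3LYP-D3(BJ)/def2-SVP, in electronic energy in the gas phase, raises the barrier, counted from the separated molecules, by 3.5 kcal/mol. The second brings a barrier of 21.6 kcal/mol at M06-2X/def2-TZVP//B3LYP-D3(BJ)/def2-SVP in the gas phase, in electronic energy, above the separated molecules, accompanied by a -29.8 kcal/mol reaction energy at M06-2X/def2-TZVP//B3LYP-D3(BJ)/def2-SVP in the gas phase, in electronic energy, between the separate, relaxed molecules of the two sides. Here, going from B3LYP-D3(BJ)/def2-SVP to M06-2X/def2-TZVP//B3LYP-D3(BJ)/def2-SVP, in electronic energy in the gas phase, raises the barrier, counted from the separated molecules, by 6.3 kcal/mol.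

Another functional comes with the basis set of the optimisation. This single point yields a barrier of 13.5 kcal/mol at PBE0-D3(BJ)/def2-SVP//B3LYP-D3(BJ)/def2-SVP in the gas phase, in electronic energy, above the separated molecules, alongside a -38.5 kcal/mol reaction energy at PBE0-D3(BJ)/def2-SVP//B3LYP-D3(BJ)/def2-SVP in the gas phase, in electronic energy, between the separate, relaxed molecules of the two sides. In this case, going from B3LYP-D3(BJ)/def2-SVP to PBE0-D3(BJ)/def2-SVP//B3LYP-D3(BJ)/def2-SVP, in electronic energy in the gas phase, lowers the barrier, counted from the separated molecules, by 1.8 kcal/mol.

Two single points remain, each with a functional and a basis set of its own. One of them delivers a barrier of 21.2 kcal/mol at ωB97X-D/6-311+G(d,p)//B3LYP-D3(BJ)/def2-SVP in the gas phase, in electronic energy, above the separated molecules, with a -32.5 kcal/mol reaction energy at ωB97X-D/6-311+G(d,p)//B3LYP-D3(BJ)/def2-SVP in the gas phase, in electronic energy, between the separate, relaxed molecules of the two sides beside it. For the saddle point of this step, going from B3LYP-D3(BJ)/def2-SVP to ωB97X-D/6-311+G(d,p)//B3LYP-D3(BJ)/def2-SVP, in electronic energy in the gas phase, raises the barrier, counted from the separated molecules, by 5.9 kcal/mol. The other delivers a barrier of 23.2 kcal/mol at ωB97M-V/def2-TZVP//B3LYP-D3(BJ)/def2-SVP in the gas phase, in electronic energy, above the separated molecules, with a -31.6 kcal/mol reaction energy at ωB97M-V/def2-TZVP//B3LYP-D3(BJ)/def2-SVP in the gas phase, in electronic energy, between the separate, relaxed molecules of the two sides beside it. Finally, going from B3LYP-D3(BJ)/def2-SVP to ωB97M-V/def2-TZVP//B3LYP-D3(BJ)/def2-SVP, in electronic energy in the gas phase, raises the barrier, counted from the separated molecules, by 7.9 kcal/mol.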